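A forecaster who sees only the structures would first look for the two ends of one molecule that could reach the double bond of the other. The reaction as drawn is `CC[N+:7](=[CH2:6])[O-:3].O=[N+]([O-])[C:1]1=[CH:8]CCC1>>CC[N:7]1[CH2:6][C@:1]2([N+](=O)[O-])CCC[C@@H:8]2[O:3]1`. As drawn, from left to right, this step is a 1,3-dipolar cycloaddition of a nitrone to an alkene. The group on the reacting carbon of the ring sits under the dipole's middle atom, and the ring that holds the reacting double bond points away from that atom. Here partner A is `[CH2:6]=[N+:7]([O-:3])CC`, which bears O3, C6 and N7, and partner B is `O=[N+]([O-])[C:1]1=[CH:8]CCC1`, which bears C1 and C8.

The drawing alone tells a good deal. C6 is the methylene end of partner A, joined by a double bond to N7, and N7 carries the ethyl group and O3. Partner B is a five-membered carbon ring with a nitro group. That group stands on C1, and C1 is joined to C8 by the double bond of the ring. As drawn, C6-C1 and O3-C8 form, C6-N7 drops to a single bond, and C1-C8 drops to a single bond. The product holds two five-membered rings that share one bond.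

The forecaster reasoned that the nitro group on C1 would make the alkene strongly electron-poor, with C8 as its most electrophilic site. It reasoned that the nitrone oxygen O3 should drive the approach at C8. The forecaster expected O3-C8 to be the more advanced bond at the transition state. It expected C6-C1 to stay long and lagging because C1 should be less electrophilic and would be turning quaternary while already bearing the nitro group. For the barrier, the pairing of an electron-rich nitrone with an electron-poor alkene should lower it. The new quaternary carbon at C1 and the lost conjugation between nitro group and double bond should push it up somewhat. The forecaster judged the transition state central along the path because one bond would be fairly advanced while the other would still be long.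

The calculation takes up the same questions, with the geometry coming up at the start. The path has a single stage, and its saddle point carries a single imaginary frequency of 369i cm-1. The optimised structure has C6-C1 measuring 2.25 Å at the transition state. The forecast of 2.40 Å for C6-C1 turned out 0.15 Å too long, which counts as a hit. At the oxygen end the same structure has O3-C8 measuring 1.95 Å. The forecast of 2.00 Å for O3-C8 turned out 0.05 Å too long, which counts as a hit. The product end of the path has C6-C1 measuring 1.56 Å at the product end of the path and O3-C8 measuring 1.44 Å.

The bond orders are of Wiberg's kind, in the IAO basis and the charges are IAO charges, at B3LYP-D3(BJ)/def2-SVP. At the saddle point the calculation finds a bond order of 0.32 for C6-C1 at the transition state and a bond order of 0.43 for O3-C8. Beside these stand a bond order of 1.44 for C6-N7, a bond order of 1.35 for C1-C8 and a bond order of 1.18 for N7-O3. In the motion across the saddle point, C6-C1 makes up 62% of the stretching of the two forming bonds in the imaginary mode, and O3-C8 makes up 38% of the stretching of the two forming bonds in the imaginary mode. Along the path, C6-C1 has made 33% of its change in bond order at the transition state, and O3-C8 has made 44% of its change in bond order. The two forming bonds have made 38% of their change in bond order on average. The blind forecast that the transition state would be central does not hold: this is an early transition state.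

Charge moves between the molecules on the way: partner A has given up 0.11 e of charge at the transition state, and partner B has taken up 0.11 e of charge at the transition state. The frontier orbitals of this pair include the HOMO of partner A at -6.1 eV at B3LYP-D3(BJ)/def2-SVP and the LUMO of partner B at -2.4 eV at B3LYP-D3(BJ)/def2-SVP. The gap from the HOMO of partner B to the LUMO of partner A at B3LYP-D3(BJ)/def2-SVP, 7.0 eV, is larger than the gap from the HOMO of partner A to the LUMO of partner B at B3LYP-D3(BJ)/def2-SVP, 3.7 eV.

The energies come next. What follows is electronic energy at ωB97M-V/def2-TZVP on geometries from B3LYP-D3(BJ)/def2-SVP in the gas phase, with each barrier counted from the complex of the two partners, wherever nothing else is named. Bending into the saddle-point geometry costs an electronic distortion energy of partner A of 12.1 kcal/mol at B3LYP-D3(BJ)/def2-SVP in the gas phase. Beside it stands an electronic distortion energy of partner B of 10.7 kcal/mol at B3LYP-D3(BJ)/def2-SVP in the gas phase. Against these two costs stands an electronic interaction energy of -25.7 kcal/mol between the two distorted partners at the transition state at B3LYP-D3(BJ)/def2-SVP in the gas phase. Across the whole path the calculation gives a -29.1 kcal/mol reaction energy in electronic energy between the minima at the two ends of the path at ωB97M-V/def2-TZVP//B3LYP-D3(BJ)/def2-SVP in the gas phase. For the saddle point itself the computed result is an 11.2 kcal/mol barrier in electronic energy above the complex of the two partners at ωB97M-V/def2-TZVP//B3LYP-D3(BJ)/def2-SVP in the gas phase. The blind forecast of 15.0 kcal/mol for the barrier in electronic energy above the complex of the two partners at ωB97M-V/def2-TZVP//B3LYP-D3(BJ)/def2-SVP in the gas phase turned out 3.8 kcal/mol too high.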